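The 3-nitrophenyl member: `C[N+:8]([C-:1](c1cccc([N+](=O)[O-])c1)[CH:4]=[CH2:3])=[CH2:5]>>C[N:8]1[C:1](c2cccc([N+](=O)[O-])c2)=[CH:4][CH2:3][CH2:5]1`. The trimethylsilyl member: `C[Si](C)(C)[C-:1]([CH:4]=[CH2:3])[N+:8](C)=[CH2:5]>>C[Si](C)(C)[C:1]1=[CH:4][CH2:3][CH2:5][N:8]1C`. Read from left to right, both reactions drawn here are of one class: each is a 1,5-electrocyclisation of a C-vinyl azomethine ylide.

One group is all that separates the two structures: C1 carries a 3-nitrophenyl ring in the 3-nitrophenyl member and a trimethylsilyl group in the trimethylsilyl member. The rest of the drawing is common to both, so I can describe the chemistry once.

Each starting molecule is an open chain of five atoms, running C3, C4, C1, N8, C5. It is neutral overall, with a formal negative charge on C1 and a formal positive charge on N8, and N8 also carries a methyl group. C3 and C5 are the two methylene ends of the chain. They join: C5-C3 forms, and no bond breaks as drawn. The drawing then needs its other bonds rewritten. C1-C4 rises to a double bond, C4-C3 drops to a single bond, and N8-C5 drops to a single bond.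

The changed group sits directly on C1, the middle atom of the chain. C1 is two bonds from each end of the new bond, and its own bond to C4 is one of those rewritten. In the 3-nitrophenyl member, a ring carbon is attached to C1, and the nitrogen of the nitro group lies four bonds from C1. In the trimethylsilyl member, silicon is attached to C1 and bears three methyl groups.

Each product is a neutral molecule with a five-membered ring containing one nitrogen, which bears the methyl group. The ring double bond runs from C1 to C4, and C1 keeps its group.

The geometries come from the gas phase for both media; the kind of energy and the level stay the same throughout: electronic energy, at B3LYP-D3(BJ)/def2-SVP; no lower barrier is named where the two lie within 1.0 kcal/mol; both members' barriers are counted from the reactant at its lowest located minimum. In the gas phase the barrier is 11.5 kcal/mol for the 3-nitrophenyl member and 9.2 kcal/mol for the trimethylsilyl member, a gap of 2.3 kcal/mol with the trimethylsilyl member as the lower. In a conductor-like polarizable continuum model of acetonitrile the calculation gives 11.4 kcal/mol for the 3-nitrophenyl member and 9.9 kcal/mol for the trimethylsilyl member, a gap of 1.5 kcal/mol with the trimethylsilyl member as the lower. Set against the gas phase, the conductor-like model of acetonitrile moves the 3-nitrophenyl member's barrier by -0.1 kcal/mol and the trimethylsilyl member's by +0.7 kcal/mol: the gap (the trimethylsilyl member's barrier less the 3-nitrophenyl member's) goes from -2.3 kcal/mol to -1.5 kcal/mol and so moves by 0.8 kcal/mol. Among 123 counted pairs that 79 reactions of the class form, by size, the median move is 0.3 kcal/mol for a barrier and 0.2 kcal/mol for a gap, and eight gaps of ten move by 1.0 kcal/mol or less; the order that is called in the gas phase, in 61 pairs, stands in the conductor-like model of acetonitrile in 44, is turned round in none and is too close to call in 17; this pair is one of those counted. If a further pair of this class is in question, take the gap in the gas phase as the estimate of the gap in the conductor-like model of acetonitrile, usually to within 1.0 kcal/mol; the barriers themselves move somewhat further: 0.3 kcal/mol in the median against 0.2 kcal/mol, less than twice as far; how true the continuum model is lies outside these numbers. Worked on this pair: a move of 0.8 kcal/mol, within the allowance of 1.0 kcal/mol; the order of the two holds, with the trimethylsilyl member the lower in the gas phase as in the conductor-like model of acetonitrile.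

How often such an estimate holds was counted on some computed cases of the class; for further cases it may hold less often.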